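`C[NH:4][CH2:5][N:8](O)[OH:7]`

Start with the drawing. N4 carries a methyl group and one hydrogen. C5 is a methylene group joined to N4 and N8. N8 carries two hydroxyl groups, and O7 is the oxygen of one of them. So N4, C5, N8 and O7 stand in a row. The reaction as drawn is `C[NH:4][CH2:5][N:8](O)[OH:7]>>C[NH:4][N:8](O)[CH2:5][OH:7]`. On the right, N8 sits between N4 and C5, and O7 is a hydroxyl oxygen on C5. The other hydroxyl group stays on N8 on both sides. N8-N4 forms and C5-O7 forms, while C5-N4 breaks and N8-O7 breaks. At the transition state the reacting atoms form a ring of four atoms.

The forecaster reasoned that this swap would be costly because the moving atoms would have to point at two partners at once. The forecaster judged N8-O7 the weakest of the four bonds. The forecaster argued that the second hydroxyl group on N8 and the lone pair on N4 could help that bond stretch. N8-O7 should then loosen before N8-N4 had grown. The forecaster expected C5-N4 to resist until O7 came close, and it reasoned that C5 would let go of N4 and capture O7 only afterwards. That should make the path run in two stages through one saddle point. The transition state should then be central because the two halves of the exchange would straddle it.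

Now to the calculation. Barriers are counted from the minimum at the reactant end of the path; unless something else is named they are given in electronic energy, in the gas phase, at B3LYP-D3(BJ)/def2-SVP. Charges are IAO charges and bond orders are Wiberg bond orders in the IAO basis.

Where does the transition state lie on the way? The transition state comes at 50% of the stretch of the path in which the bonds change. Around C5 and N8, at 50% of the stretch of the path in which the bonds change the electronic energy at B3LYP-D3(BJ)/def2-SVP in the gas phase is 78.2 kcal/mol above the minimum at the reactant end of the path, with N8-N4 at 2.08 Å (bond order 0.41), C5-O7 at 1.90 Å (0.37), C5-N4 at 1.83 Å (0.48), N8-O7 at 2.13 Å (0.26). The blind forecast that the transition state would be central holds: the four forming and breaking bonds have made 51% of their change in bond order at the transition state, on average: by that measure (under 40% early, over 60% late) it is central; where it lies on the way, in per cent of the stretch, is another measure.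

The climb to this saddle point comes out as a barrier in electronic energy above the minimum at the reactant end of the path at ωB97M-V/def2-TZVP//B3LYP-D3(BJ)/def2-SVP in the gas phase that comes to 84.1 kcal/mol. Next to it stands a barrier in electronic energy above the minimum at the reactant end of the path at B3LYP-D3(BJ)/def2-SVP in the gas phase that comes to 78.2 kcal/mol. The blind forecast of 52.0 kcal/mol for the barrier in electronic energy above the minimum at the reactant end of the path at B3LYP-D3(BJ)/def2-SVP in the gas phase came out 26.2 kcal/mol too low.

Do the bonds change together or one after the other? The blind forecast that N8-O7 would change before N8-N4 along the path holds: along the path N8-N4 lags behind N8-O7. N8-O7 reaches half of its change at 34% of the stretch of the path in which the bonds change, and N8-N4 reaches half of its change at 60% of that stretch.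

Does the path pass through one stage or two? The blind forecast that the path would run in two stages does not hold: the path runs in one stage.

Now C5-O7 and N8-N4 are the bonds to watch, and at 99% of the stretch of the path in which the bonds change the electronic energy at B3LYP-D3(BJ)/def2-SVP in the gas phase is 10.5 kcal/mol above the minimum at the reactant end of the path, with N8-N4 at 1.70 Å (bond order 0.86), C5-O7 at 1.39 Å (0.99), C5-N4 at 2.26 Å (0.03), N8-O7 at 2.33 Å (0.05). The point at 99% of that stretch is not the path's end: its energy stands 22.2 kcal/mol above the minimum at the product end of the path. The step has a reaction energy of -11.7 kcal/mol in electronic energy between the minima at the two ends of the path at B3LYP-D3(BJ)/def2-SVP in the gas phase.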